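`CC[C@:5]12O[C@H:4]([CH:2]=[CH:6]1)[C:1](C(F)(F)F)=[C:8]2C(F)(F)F>>CC[c:5]1o[cH:4][c:1](C(F)(F)F)[c:8]1C(F)(F)F.[CH:6]#[CH:2]`

`FC(F)[C@@:5]12O[C@@H:4]([CH:2]=[CH:6]1)[C:1](C(F)(F)F)=[C:8]2C(F)(F)F>>FC(F)[c:5]1o[cH:4][c:1](C(F)(F)F)[c:8]1C(F)(F)F.[CH:6]#[CH:2]`

As drawn, from left to right, either reaction is a retro-Diels-Alder loss of an alkyne from a 7-oxanorbornadiene to a furan.

Much of the drawing is the same in both reactions. Each starts from a bicycle with two bridgehead carbons, C4 and C5, linked by a bridging oxygen and by two carbon bridges. One bridge is the double bond C2-C6, with one hydrogen on each carbon. The other bridge is the double bond C1-C8, with a trifluoromethyl group on each carbon. C4 carries a hydrogen.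

In both reactions two bonds break, C5-C6 and C4-C2, and no new bond forms between atoms that were apart. C2 and C6 come away as acetylene, with C2-C6 ending as a triple bond. In the remaining ring, C5-C8 rises to a double bond, C1-C4 rises to a double bond, and C8-C1 drops to a single bond. The bridging oxygen keeps its bonds to C4 and C5. The furan ring has five atoms, four carbons and the oxygen.

One group differs, the one on C5: the ethyl member has an ethyl group there, and the difluoromethyl member has a difluoromethyl group. This group sits directly on a reacting atom, as C5 is one end of the breaking bond C5-C6. It stays on C5 in the furan, on a carbon next to the oxygen. The other product, acetylene, is the same in both reactions.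

The two barriers have one kind of zero: the reactant at its lowest located minimum; the kind of energy and the medium stay the same throughout: electronic energy, in the gas phase; gaps of 1.0 kcal/mol or less are left uncalled; each structure is the one optimised at B3LYP-D3(BJ)/def2-SVP, whatever the level of its energy.

At B3LYP-D3(BJ)/def2-SVP the barrier is 35.2 kcal/mol for the ethyl member and 37.0 kcal/mol for the difluoromethyl member; the ethyl member's is the lower by 1.8 kcal/mol.

At ωB97M-V/def2-TZVP, the ethyl member has a barrier of 39.8 kcal/mol and the difluoromethyl member one of 42.2 kcal/mol, a gap of 2.4 kcal/mol with the ethyl member as the lower.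

Set against B3LYP-D3(BJ)/def2-SVP, ωB97M-V/def2-TZVP moves the ethyl member's barrier by +4.6 kcal/mol and the difluoromethyl member's by +5.2 kcal/mol; the difluoromethyl member's barrier less the ethyl member's makes a gap of +1.8 kcal/mol before the change and of +2.4 kcal/mol after, a move of 0.6 kcal/mol.

Across 202 counted pairs of 157 reactions in this class, a barrier's move has a median size of 5.6 kcal/mol, a gap's move one of 0.4 kcal/mol, and eight of ten gaps move by no more than 0.9 kcal/mol; of the 95 pairs whose gap is called at B3LYP-D3(BJ)/def2-SVP, the order is kept at ωB97M-V/def2-TZVP by 73, turned round by none and too close to call for 22; this pair is one of those counted.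

With a further pair of the class in view, the gap at ωB97M-V/def2-TZVP is usually found within 0.9 kcal/mol of the gap at B3LYP-D3(BJ)/def2-SVP; against a gap's 0.4 kcal/mol, a barrier's own median move is 5.6 kcal/mol: twice as much or more; the 0.9 kcal/mol comes from the spread of the gaps' moves and holds nothing of the error of either level.

For this pair the gap's move is 0.6 kcal/mol: within the 0.9 kcal/mol of eight in ten; the pair's order holds: the ethyl member has the lower barrier at B3LYP-D3(BJ)/def2-SVP and at ωB97M-V/def2-TZVP.

How often such an estimate holds was counted on some computed cases of the class; for further cases it may hold less often.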